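A: One bond breaks and one forms in `C[C:8](=[CH:10][CH-:4][N+:9](c1cccc([N+](=O)[O-])c1)=[CH2:2])[CH3:3]>>C[C:8](/[CH:10]=[CH:4]\[N:9](c1cccc([N+](=O)[O-])c1)[CH3:2])=[CH2:3]`: H3-C3 breaks and H3-C2 forms.

B: What kind of step is that?

A: As drawn, from left to right, this step is a [1,6] shift of hydrogen from a methyl group, cis to the dipole on the far carbon of the vinyl group, to the methylene end of a vinyl azomethine ylide, giving an N-methyl-1-aminodiene.

B: What stands around the reacting atoms?

A: C3 is a methyl carbon on C8, and C8 also bears a second methyl group and the double bond to C10. C2 is the methylene end, double-bonded to N9. N9 also carries C4 and an aryl ring with a nitro group meta to N9. N9 has the formal positive charge and C4 the formal negative one. Counted along the chain, C3, C8, C10, C4, N9 and C2 make six atoms.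

B: H3 travels from one end of that chain to the other. What must change in between?

A: C3-C8 rises to a double bond and C10-C4 rises to a double bond. C8-C10 drops to a single bond and N9-C2 drops to a single bond. The formal charges on N9 and C4 are gone in the drawn product.

B: Where does H3 stand at the transition state? Is it nearer one carbon?

A: The optimised structure has 1.57 Å for H3-C2 and 1.25 Å for H3-C3 at the transition state. For scale, the path starts with H3-C3 at 1.12 Å at the reactant end of the path and finishes with H3-C2 at 1.10 Å at the product end of the path.

B: Lengths of two different bonds are hard to set side by side. How far has each come in bond order?

A: Here the bond orders are of Wiberg's kind, in the IAO basis and the charges are IAO charges, at B3LYP-D3(BJ)/def2-SVP. H3-C2 stands at 29% of its change in bond order at the transition state, and H3-C3 stands at 30% of its change in bond order. H3-C3 and H3-C2 are about equally far along at the transition state. Across the two bonds the calculation has a synchronicity of 0.97 at the transition state.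

B: And the chain between them?

A: Along the chain the structure carries a bond order of 1.24 for C3-C8 at the transition state and a bond order of 1.40 for C10-C4. Next to them stand a bond order of 1.46 for C8-C10 and a bond order of 1.21 for N9-C2.

B: Does H3 change its charge on the way?

A: The calculation has 0.13 e on H3 at the reactant end of the path and 0.14 e on H3 at the transition state.

B: Where does that place the saddle point, and is there any intermediate stage?

A: This is an early transition state, and the path has a single stage.

B: How high is the climb?

A: Throughout, energies are given in electronic energy at ωB97M-V/def2-TZVP//B3LYP-D3(BJ)/def2-SVP in the gas phase and a barrier is counted from the reactant at its lowest located minimum, unless something else is named. The calculation gives a barrier of 5.7 kcal/mol at ωB97M-V/def2-TZVP//B3LYP-D3(BJ)/def2-SVP in the gas phase, in electronic energy, above the reactant at its lowest located minimum.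

B: And where does the step finish?

A: It finishes with a reaction energy of -32.0 kcal/mol at ωB97M-V/def2-TZVP//B3LYP-D3(BJ)/def2-SVP in the gas phase, in electronic energy, between the reactant and the product, each at its lowest located minimum.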